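The question is this: in the step `CC(=O)[C:7]#[N+:2][N-:9]C.N#C[C:4](C#N)=[CH2:1]>>CC(=O)[C:7]1=[N:2][N:9](C)[C:4](C#N)(C#N)[CH2:1]1`, which bonds have to be made, which change their order, and what barrier does the calculation give for this step and allow for a next one of its class?

As drawn, from left to right, this step is a 1,3-dipolar cycloaddition of a nitrile imine to an alkene.

Two bonds have to be made: C7-C1 and N9-C4, each joining one molecule to the other. No bond has to be broken outright. Among the bonds already present, C7-N2 is drawn as a triple bond in the reactant and as a double bond in the product, and C1-C4 drops to a single bond.

The nitrile imine `C[N-:9][N+:2]#[C:7]C(C)=O` offers a chain of three atoms, C7, N2 and N9, with a positive formal charge on N2 and a negative formal charge on N9. C7, at one end of the chain, bears an acetyl group, and N9, at the other end, bears a methyl group. The alkene `[CH2:1]=[C:4](C#N)C#N` has two unlike ends: C1 is a methylene carbon with two hydrogens, and C4 bears two cyano groups. As drawn, the acetyl-bearing end of the chain goes to the methylene end of the alkene.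

The product `CC(=O)[C:7]1=[N:2][N:9](C)[C:4](C#N)(C#N)[CH2:1]1` contains a new five-membered ring of C7, N2, N9, C4 and C1, and it has no formal charges. In this ring C7 bears the acetyl group and is double-bonded to N2, N9 bears the methyl group, C4 bears both cyano groups, and C1 remains a methylene carbon.

Geometries from B3LYP-D3(BJ)/def2-SVP; on them electronic energies in the gas phase, barriers from the complex of the two partners. The two molecules first bind to a complex that lies 6.1 kcal/mol below them at M06-2X/def2-TZVP; the saddle point lies above that complex and 2.4 kcal/mol below the separated molecules: hence the barriers here count from the complex. This step's barrier is 3.7 kcal/mol at M06-2X/def2-TZVP and 3.4 kcal/mol at ωB97M-V/def2-TZVP: it moves by -0.3 kcal/mol. In its class, 285 steps computed alike, the same change comes to -1.0 kcal/mol in the median and to between -1.4 kcal/mol and -0.5 kcal/mol in eight of ten: this step lies over the upper end of that span. What to allow for on a next step of this class computed alike: 0.5 kcal/mol around the barrier at M06-2X/def2-TZVP with the class's median added, as in eight of ten or more of these steps. For this step the sum did not come within the allowance: 2.7 kcal/mol, 0.7 kcal/mol from its barrier at ωB97M-V/def2-TZVP; without the median added the miss is 0.3 kcal/mol; this step is one of the 285 steps counted.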